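A: We begin at the reactant end of the path with `Br[C@@H:8]1[CH2:4][CH:5]=[N:6]1`, a four-membered ring that carries one bromine.

B: Which atoms make up the ring, and where is the bromine attached?

A: The ring runs C8, C4, C5, N6 and back to C8. Bromine is bonded to C8, the carbon between C4 and N6, and C4 is the methylene carbon. The one drawn double bond of the ring joins C5 and N6.

B: Now the step as drawn.

A: It runs `Br[C@@H:8]1[CH2:4][CH:5]=[N:6]1>>Br/[CH:8]=[N:6]\[CH:5]=[CH2:4]`.

B: Read the bonds off the two sides.

A: C4-C8 breaks, so the ring opens into a chain. N6-C8 rises to a double bond, C4-C5 rises to a double bond, and C5-N6 drops to a single bond. One bond breaks; the other three change order.

A: The step drawn here, read from left to right, is a four-electron ring opening of a 1-azetine.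

B: Agreed. What are the numbers along the way counted in?

A: What follows is electronic energy at B3LYP-D3(BJ)/def2-SVP in the gas phase wherever nothing else is named, with each barrier counted from the minimum at the reactant end of the path. By bond order is meant the Wiberg bond order in the IAO basis.

B: Take C4-C8 at the start of the stretch in which the bonds change. How long is it there, and what does the energy come to?

A: 1% into the stretch of the path in which the bonds change, the electronic energy at B3LYP-D3(BJ)/def2-SVP in the gas phase stands at 15.8 kcal/mol above the minimum at the reactant end of the path; C4-C8 is 1.77 Å long (bond order 0.94).

B: Then the top of the path. Where does the transition state lie?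

A: The transition state lies at 49% of the stretch of the path in which the bonds change. Judged by how far the bond changes have come, the transition state is central.

B: How high is the barrier to that point?

A: The calculation gives the step a barrier of 41.0 kcal/mol in electronic energy above the minimum at the reactant end of the path at B3LYP-D3(BJ)/def2-SVP in the gas phase. Next to it stands a barrier of 44.8 kcal/mol in electronic energy above the minimum at the reactant end of the path at ωB97M-V/def2-TZVP//B3LYP-D3(BJ)/def2-SVP in the gas phase.

B: And how many stages does the path have?

A: The path has a single stage.

B: At what point of the stretch is C4-C8 half changed?

A: C4-C8 is half changed at 52% of the stretch of the path in which the bonds change.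

B: Stay with the same bond, on the product side of the transition state: how long is C4-C8 there, and what energy goes with it?

A: 51% into the stretch of the path in which the bonds change, the electronic energy at B3LYP-D3(BJ)/def2-SVP in the gas phase stands at 40.9 kcal/mol above the minimum at the reactant end of the path; C4-C8 is 2.16 Å long (bond order 0.55). The point at 51% of that stretch is not the path's end: its energy stands 52.3 kcal/mol above the minimum at the product end of the path. The step shows a reaction energy in electronic energy between the minima at the two ends of the path at B3LYP-D3(BJ)/def2-SVP in the gas phase that comes to -11.4 kcal/mol.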